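At the reactant end of the path two separate molecules lie side by side: `[H]/[N:5]=[NH+:1]/[CH2-:3]`, a chain of three heavy atoms, and `O1[CH2:8][CH2:6]1`, a ring of three atoms. In the chain, the methylene carbon C3 carries a formal negative charge, the middle nitrogen N1 a formal positive charge, and the terminal nitrogen N5 is drawn with a double bond to N1. In the ring, the oxygen atom bridges the two methylene carbons C6 and C8, which are also bonded to each other. The product, `O1[CH2:8][NH:5][NH:1][CH2:3][CH2:6]1`, is a saturated ring of six atoms in which the oxygen atom still holds both C6 and C8.

Comparison of the two sides shows what has to happen. C6-C3 forms and C8-N5 forms, so each end of the chain is joined to one ring carbon. C8-C6 breaks, so the three chain atoms are inserted between the two carbons, while both carbon-oxygen bonds stay as drawn. N5-N1 drops to a single bond. The reacting atoms C3, N1, N5, C8 and C6 form a ring of five atoms at the transition state.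

Several questions remain open. Where on the path does the transition state lie? How far have the two new bonds come there, each set against the other? Do the bond changes run in a single sweep? How high is the barrier?

Two conventions are needed for the answers. For the bonding, by bond order is meant the Wiberg bond order in the IAO basis, by charge the IAO charge. For the energies, barriers are counted from the complex of the two partners; unless something else is named they are given in electronic energy, in the gas phase, at B3LYP-D3(BJ)/def2-SVP.

The place to look on the way up is the carbon-carbon bond of the small ring, alongside the two contacts from its carbons to the ends of the chain. 24% into the stretch of the path in which the bonds change, the electronic energy at B3LYP-D3(BJ)/def2-SVP in the gas phase stands at 48.3 kcal/mol above the complex of the two partners; C6-C3 is 2.30 Å long (bond order 0.24), C8-N5 is 2.23 Å long (0.24), C8-C6 is 1.74 Å long (0.73).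

The next matter is the position of the saddle point. In the calculation, the transition state comes at 33% of the stretch of the path in which the bonds change, and judged by how far the bond changes have come, the transition state is central. As for the two new bonds, at the transition state, C6-C3 and C8-N5 are about equally far along. The top of the computed profile corresponds to a 51.5 kcal/mol barrier in electronic energy above the complex of the two partners at B3LYP-D3(BJ)/def2-SVP in the gas phase. A single-point energy on the same geometries gives a 55.9 kcal/mol barrier in electronic energy above the complex of the two partners at ωB97M-V/def2-TZVP//B3LYP-D3(BJ)/def2-SVP in the gas phase.

On the question of the sequence, along the path the bonds change in one stage. The midpoints of the three changes locate this stage on the path: C8-C6 is half changed at 35% of the stretch of the path in which the bonds change, C6-C3 is half changed at 40% of that stretch, and C8-N5 is half changed at 42% of that stretch.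

On the product side of the path the same three distances remain the ones to watch. 74% into the stretch of the path in which the bonds change, the electronic energy at B3LYP-D3(BJ)/def2-SVP in the gas phase stands at 15.4 kcal/mol above the complex of the two partners; C6-C3 is 1.94 Å long (bond order 0.85), C8-N5 is 1.94 Å long (0.80), C8-C6 is 2.16 Å long (0.06).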